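`[CH3:8][OH:5].COC[C:3](c1cccc(C(F)(F)F)c1)=[O:1]>>[CH2:8]=[O:5].COC[C@@H:3](c1cccc(C(F)(F)F)c1)[OH:1]`

`[CH3:8][OH:5].COC[C:3](CC(C)C)=[O:1]>>[CH2:8]=[O:5].COC[C@H:3](CC(C)C)[OH:1]`

One class holds both reactions shown: taken from left to right as drawn, either one is an uncatalysed transfer of two hydrogens from an alcohol to a carbonyl group.

Both reactions share one alcohol and one aldehyde: methanol, `[CH3:8][OH:5]`, stands on each left-hand side, and formaldehyde, `[CH2:8]=[O:5]`, on each right-hand side. The bond changes are shared too. The right-hand side has two bonds that the left-hand side lacks, H8-C3 and H5-O1. Two bonds of the left-hand side are gone, H8-C8 and O5-H5. C3-O1 drops to a single bond, and C8-O5 rises to a double bond.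

The partner of methanol on the left is a ketone, with C3 as its carbonyl carbon and O1 as its oxygen. On the right, a secondary alcohol takes its place. In the 3-(trifluoromethyl)phenyl member the ketone is `COCC(=O)c1cccc(C(F)(F)F)c1` and the alcohol is `COC[C@H](O)c1cccc(C(F)(F)F)c1`. In the isobutyl member they are `COCC(=O)CC(C)C` and `COC[C@@H](O)CC(C)C`.

The one group that is changed is a substituent on C3: a 3-(trifluoromethyl)phenyl group in the one member, joined through a ring carbon, and an isobutyl group in the other, joined through a methylene carbon. On both sides of each reaction this group sits directly on C3, an atom whose bonds change.

Structures are not part of the comparison: reactants and products are those optimised at B3LYP-D3(BJ)/def2-SVP for both levels; right-hand side less left-hand side, taken between the separate, relaxed molecules of the two sides: that is either member's reaction energy; gas phase and electronic energy are common to the four reaction energies; lower means more negative or less positive, and a lower member is named only where the two differ by more than 1.0 kcal/mol.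

The 3-(trifluoromethyl)phenyl member has a reaction energy of 7.3 kcal/mol at B3LYP-D3(BJ)/def2-SVP, the isobutyl member one of 5.8 kcal/mol; the isobutyl member's reaction energy is the lower of the two, by 1.5 kcal/mol.

At B3LYP-D3(BJ)/def2-TZVP the 3-(trifluoromethyl)phenyl member shows a reaction energy of 7.6 kcal/mol, the isobutyl member one of 7.6 kcal/mol: to the tenth the two values agree, too close to call.

The difference, the isobutyl member's reaction energy less the 3-(trifluoromethyl)phenyl member's, is itself a reaction energy: that of a formal exchange, the isobutyl member's reaction run forwards and the 3-(trifluoromethyl)phenyl member's run backwards.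

As the level changes, the 3-(trifluoromethyl)phenyl member's reaction energy shifts by +0.3 kcal/mol, the isobutyl member's by +1.8 kcal/mol; the difference between the two changes by 1.5 kcal/mol, from -1.5 kcal/mol to 0.0 kcal/mol.

The count for this class covers 249 pairs built from 225 reactions: the median sizes are 1.0 kcal/mol for the shift of a reaction energy and 0.4 kcal/mol for the change of a difference; in eight pairs out of ten the change stays at 0.8 kcal/mol or less; ranking is possible at B3LYP-D3(BJ)/def2-SVP for 157 pairs: at B3LYP-D3(BJ)/def2-TZVP the ranking comes out the same in 146, opposite in none, too close to call in 11; this pair was itself counted.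

For one more pair from the class, no correction is applied: the difference at B3LYP-D3(BJ)/def2-SVP is taken over at B3LYP-D3(BJ)/def2-TZVP, and eight times out of ten that misses by 0.8 kcal/mol or less; in 146 of the 157 ranked pairs the lower member stays the same; one reaction energy alone shifts by 1.0 kcal/mol in the median, at least double the 0.4 kcal/mol of a difference; the 0.8 kcal/mol reflects how the differences scatter, not how accurate either level is.

Carried over unchanged, this pair's difference would be off by 1.5 kcal/mol, outside the 0.8 kcal/mol allowed; at B3LYP-D3(BJ)/def2-SVP the lower reaction energy belongs to the isobutyl member; at B3LYP-D3(BJ)/def2-TZVP the call is too close.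

How often such an estimate holds was counted on some computed cases of the class; for further cases it may hold less often.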